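The forecaster saw the structures, the bonds that change, the level and the medium, and it saw no number of the calculation. The step as drawn is `c1cc(-[c:6]2[cH:2]cc[c:8]([O:11][CH2:7][CH:10]=[CH2:9])[cH:3]2)co1>>C1=C[CH:2]=[C:6](c2ccoc2)[C@@H:3]([CH2:9][CH:10]=[CH2:7])[C:8]1=[O:11]`. As drawn, from left to right, this step is a Claisen-type [3,3]-sigmatropic rearrangement of an allyl vinyl or allyl aryl ether, sulfide or amine. In the reactant an allyl chain hangs on O11, and O11 stands on the ring carbon C8. The ring carbon C3 lies between C8 and C6, and C6 bears a furyl group. Going to the product, C3-C9 forms and O11-C7 breaks. C8-O11 rises to a double bond, C7-C10 gains double-bond character and C10-C9 drops to a single bond. C3 keeps its hydrogen and now carries the allyl chain through C9.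

The forecaster reasoned that the step would give up the stabilization of the benzene ring and would be endothermic. It thought the furyl group might slightly stabilize developing charge at the ring. It reasoned that the same group would also hinder the approach of C9 to C3 and would have to twist partly out of conjugation. The forecaster judged that these effects would roughly offset, so the barrier should lie close to that of a plain allyl phenyl ether or a little above it. The forecaster expected a well-stretched O11-C7 at the transition state, because the oxygen should release the allyl fragment readily. It expected C3-C9 to remain long because bonding to a ring carbon should develop slowly, and it pictured a loose, somewhat dissociative transition state. The forecaster concluded that advanced cleavage set against incomplete bond formation in an endothermic step would give a central transition state.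

The computed path comes next. The path runs in one stage, and its saddle point carries a single imaginary frequency of 395i cm-1. That saddle point is a chair: the six atoms of the ring in which the bonds form and break lie roughly as in the chair form of cyclohexane.

The breaking bond comes first in this account of the geometry. The optimised path starts with O11-C7 at 1.42 Å at the reactant end of the path and reaches O11-C7 at 2.09 Å at the transition state. The forecast of 1.95 Å for O11-C7 turned out 0.14 Å too short, which counts as a hit. On the forming side the path ends with C3-C9 at 1.57 Å at the product end of the path, and the saddle point has C3-C9 at 2.20 Å at the transition state. As to that distance, the forecast of 2.25 Å for C3-C9 turned out 0.05 Å too long, which counts as a hit.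

Distances alone leave open how much bonding each partner retains, and bond orders speak to that. Charges are IAO charges and bond orders are Wiberg bond orders in the IAO basis, at B3LYP-D3(BJ)/def2-SVP. The calculation shows C3-C9 with a bond order of 0.37 at the transition state and O11-C7 with a bond order of 0.32. Around the carbocycle and its oxygen the computed structure has C8-O11 with a bond order of 1.42, C3-C8 with a bond order of 1.19 and C6-C3 with a bond order of 1.22, along with C2-C6 with a bond order of 1.49. The allyl chain has C7-C10 with a bond order of 1.49 and C10-C9 with a bond order of 1.44.

The atoms of the breaking bond can be read in the same way. O11 goes with a charge of -0.33 e on O11 at the reactant end of the path and a charge of -0.45 e on O11 at the transition state. C7 goes with a charge of -0.04 e on C7 at the reactant end of the path and a charge of -0.14 e on C7 at the transition state.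

How far have the two bonds come? C3-C9 has covered 40% of the way to its product bond order, and O11-C7 has covered 67% of the way to its product bond order. On average the two forming and breaking bonds stand at 53% of their change in bond order, with a synchronicity of 0.75 at the transition state. In the motion across the saddle point, C3-C9 makes up 48% of the stretching of the two forming and breaking bonds in the imaginary mode, and O11-C7 makes up 52% of the stretching of the two forming and breaking bonds in the imaginary mode. At the transition state, O11-C7 is further along than C3-C9. Regarding the place of the saddle point along the path, the blind forecast that the transition state would be central holds: the transition state is central.

What remains is the energy of the step. Unless something else is named, an energy here is an electronic energy at ωB97M-V/def2-TZVP on geometries from B3LYP-D3(BJ)/def2-SVP in the gas phase and a barrier is counted from the reactant at its lowest located minimum. The overall step has a reaction energy that comes to 7.4 kcal/mol in electronic energy between the reactant and the product, each at its lowest located minimum at ωB97M-V/def2-TZVP//B3LYP-D3(BJ)/def2-SVP in the gas phase. The climb to the saddle point comes out as a barrier of 38.6 kcal/mol in electronic energy above the reactant at its lowest located minimum at ωB97M-V/def2-TZVP//B3LYP-D3(BJ)/def2-SVP in the gas phase. The blind forecast of 34.0 kcal/mol for the barrier in electronic energy above the reactant at its lowest located minimum at ωB97M-V/def2-TZVP//B3LYP-D3(BJ)/def2-SVP in the gas phase turned out 4.6 kcal/mol too low.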